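`c1cc([C:5](CCC/[CH:3]=[CH:6]/[CH:1]=[CH2:9])=[CH2:4])co1`

Start with the drawing and trust nothing else yet. C5 bears a furan ring, attached through one of the ring carbons, and it is double-bonded to C4, a methylene end. A chain of three methylene groups links C5 to C3. C3 is double-bonded to C6, C6 is joined to C1, and C1 is double-bonded to C9, a second methylene end. The step as drawn is `c1cc([C:5](CCC/[CH:3]=[CH:6]/[CH:1]=[CH2:9])=[CH2:4])co1>>c1cc([C@@:5]23CCC[C@H:3]2[CH:6]=[CH:1][CH2:9][CH2:4]3)co1`. The step drawn here, read from left to right, is an intramolecular Diels-Alder reaction. Two bonds form, C9-C4 and C3-C5. C1-C6 rises to a double bond, and C9-C1, C6-C3 and C4-C5 each drop to a single bond. The drawn product holds a six-membered ring fused to a five-membered ring. The shape of the transition state on this path is trans.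

What would one expect from these structures? The forecaster reasoned that neither partner was activated. The tether should help somewhat. It expected a penalty from the trans ring fusion and from C5 becoming a quaternary centre. The forecaster concluded that the barrier should lie slightly above those of the simplest such reactions. The forecaster judged the furan ring on C5 to be the deciding feature. It reasoned that C9-C4 would form ahead of C3-C5 because electron deficiency at C5 would spread into that ring. It expected one concerted event, with a single transition state and no intermediate. It also expected that transition state to lie midway between reactant and product, as befits unpolarized partners.

Now to the calculation. What follows is electronic energy at B3LYP-D3(BJ)/def2-SVP in the gas phase wherever nothing else is named, with each barrier counted from the minimum at the reactant end of the path. Bond orders are Wiberg bond orders in the IAO basis.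

Where do C9-C4 and C3-C5 stand at the first point worth inspecting? 2% into the stretch of the path in which the bonds change, the electronic energy at B3LYP-D3(BJ)/def2-SVP in the gas phase stands at 11.0 kcal/mol above the minimum at the reactant end of the path; C9-C4 is 2.75 Å long (bond order 0.06), C3-C5 is 2.70 Å long (0.04).

Where does the transition state lie? The transition state lies at 44% of the stretch of the path in which the bonds change. The blind forecast that the transition state would be central does not hold: judged by how far the bond changes have come, the transition state is early.

And how high is it? The climb comes out as a barrier in electronic energy above the minimum at the reactant end of the path at B3LYP-D3(BJ)/def2-SVP in the gas phase that comes to 21.1 kcal/mol. Beside it stands a barrier in electronic energy above the minimum at the reactant end of the path at ωB97M-V/def2-TZVP//B3LYP-D3(BJ)/def2-SVP in the gas phase that comes to 26.1 kcal/mol. On the height of the first of these, the blind forecast of 29.0 kcal/mol for the barrier in electronic energy above the minimum at the reactant end of the path at B3LYP-D3(BJ)/def2-SVP in the gas phase was 7.9 kcal/mol too high. The blind forecast that the path would run in one stage holds: the path runs in one stage.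

Do C9-C4 and C3-C5 change together or one after the other? C9-C4 reaches half of its change at 49% of the stretch of the path in which the bonds change; C3-C5 reaches half of its change at 59% of that stretch. The blind forecast that C9-C4 would change before C3-C5 along the path has the numbers leaning for it: they put C9-C4 ahead, though not by enough on every measure for a firm call.

And what do C9-C4 and C3-C5 look like once the saddle point is passed? 50% into the stretch of the path in which the bonds change, the electronic energy at B3LYP-D3(BJ)/def2-SVP in the gas phase stands at 20.4 kcal/mol above the minimum at the reactant end of the path; C9-C4 is 2.10 Å long (bond order 0.54), C3-C5 is 2.27 Å long (0.35). The point at 50% of that stretch is not the path's end: its energy stands 48.2 kcal/mol above the minimum at the product end of the path. The calculation gives a reaction energy of -27.8 kcal/mol in electronic energy between the minima at the two ends of the path at B3LYP-D3(BJ)/def2-SVP in the gas phase.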